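The question is how high the barrier of the step below is, how long its two changing bonds are at the transition state, and where on the path that transition state lies.

The forecaster could see the structures, the bonds that change, the level and the medium, and it could see no number of the calculation. The step as drawn is `Fc1ccccc1S[C:5]([O:7][CH2:4][CH:1]=[CH2:3])=[S:2]>>Fc1ccccc1S[C:5](=[O:7])[S:2][CH2:3][CH:1]=[CH2:4]`. The step drawn here, read from left to right, is a concerted [3,3] rearrangement of an O-allylic thiono compound to the S-allylic thiolo compound.

In the reactant, C5 carries the sulfur of the fluorophenyl thio group, a double bond to S2 and a single bond to O7. O7 carries the allyl chain of C4, C1 and C3, with its double bond between C1 and C3. S2-C3 forms and O7-C4 breaks. C5-O7 rises to a double bond and S2-C5 drops to a single bond. C1-C3 drops to a single bond and C4-C1 rises to a double bond. These changes run around a ring of six atoms: C5, O7, C4, C1, C3 and S2.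

The forecaster reasoned that trading a thiocarbonyl group for a carbonyl group would make the step strongly exergonic. It thought that sulfur participation and this gain would stabilize the transition state. The forecaster expected the barrier to stay below that of an all-carbon rearrangement. The forecaster argued that a large, soft sulfur could begin bonding to C3 at long range. S2-C3 should therefore be long at the transition state, and O7-C4 should be only moderately stretched. With a strongly exergonic step and a soft sulfur end, the transition state should lie early. Bond breaking should be less advanced than in a carbon-only rearrangement.

Now the calculation. For the energies, unless something else is named, an energy here is a free energy (low modes after Grimme, 1 atm) at ωB97M-V/def2-TZVP on geometries from B3LYP-D3(BJ)/def2-SVP in the gas phase, and a barrier is counted from the reactant at its lowest located minimum. For the whole step the calculation gives a -15.8 kcal/mol reaction energy in free energy (low modes after Grimme, 1 atm) between the separate, relaxed molecules of the two sides at ωB97M-V/def2-TZVP//B3LYP-D3(BJ)/def2-SVP in the gas phase. The climb to the saddle point comes out as a barrier of 27.7 kcal/mol in free energy (low modes after Grimme, 1 atm) above the reactant at its lowest located minimum at ωB97M-V/def2-TZVP//B3LYP-D3(BJ)/def2-SVP in the gas phase. The blind forecast of 27.0 kcal/mol for the barrier in free energy (low modes after Grimme, 1 atm) above the reactant at its lowest located minimum at ωB97M-V/def2-TZVP//B3LYP-D3(BJ)/def2-SVP in the gas phase was 0.7 kcal/mol too low, which counts as a hit.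

The six-atom ring at the saddle point is a chair. The optimised structures show S2-C3 at 1.85 Å at the product end of the path and S2-C3 at 2.65 Å at the transition state. The forecast of 2.60 Å for S2-C3 was 0.05 Å too short, which counts as a hit. On the oxygen side the path has O7-C4 at 1.44 Å at the reactant end of the path and O7-C4 at 1.91 Å at the transition state. The forecast of 1.97 Å for O7-C4 was 0.06 Å too long, which counts as a hit.

The electronic structure comes next, and charges are IAO charges and bond orders are Wiberg bond orders in the IAO basis, at B3LYP-D3(BJ)/def2-SVP. The saddle point carries S2-C3 with a bond order of 0.27 at the transition state and O7-C4 with a bond order of 0.41. Around C5 it has C5-O7 with a bond order of 1.42 and S2-C5 with a bond order of 1.44. Along the allyl chain it has C4-C1 with a bond order of 1.35 and C1-C3 with a bond order of 1.60. For the oxygen, the path has a charge of -0.28 e on O7 at the reactant end of the path and a charge of -0.39 e on O7 at the transition state.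

Counted between the two ends of the path, S2-C3 has made 27% of its change in bond order, and O7-C4 has made 54% of its change in bond order. The two forming and breaking bonds have made 41% of their change in bond order on average, and the calculation assigns a synchronicity of 0.67 at the transition state. The path has a single stage, and along the path S2-C3 lags behind O7-C4. On the place of the transition state along the path, the blind forecast that the transition state would be early does not hold: the saddle point is central.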